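Notes to self on this loss of nitrogen, starting from the drawing. The step to follow is `CC(=O)[C@@H:1]1[CH:7]=[CH:3][CH2:5][N:8]=[N:6]1>>CC(=O)/[CH:1]=[CH:7]\[CH:3]=[CH2:5].[N:8]#[N:6]`. The reactant `CC(=O)[C@@H:1]1[CH:7]=[CH:3][CH2:5][N:8]=[N:6]1` is a six-membered ring of four carbons and two nitrogens. C1 carries the acetyl group and one hydrogen, and it is bonded to N6 and to C7. C5 is an unsubstituted methylene, bonded to N8 and to C3. C7 and C3 are joined by the ring's carbon-carbon double bond, and N8 and N6 are joined by the nitrogen-nitrogen double bond. So the four carbons C1, C7, C3 and C5 form one chain, and the two nitrogens close the ring between its ends.

Two bonds break, C1-N6 and C5-N8, and nothing new is drawn between separate atoms. C1-C7 rises to a double bond, C3-C5 rises to a double bond, and C7-C3 drops to a single bond. N8-N6 ends as the triple bond of dinitrogen. Nothing inside the acetyl group is among the bonds that change, so in the product `C=C/C=C\C(C)=O` that group simply sits on the end of the open chain. The path followed in these notes has a transition state in which the acetyl carbonyl group is s-cis to the forming C1-C7 double bond.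

From these structures one would expect a concerted, thermally allowed fragmentation of the retro-Diels-Alder type. The forecaster reasoned that the ring would keep both breaking bonds coupled, and that the whole path would run in one stage. The forecaster argued that the acetyl group should stabilize developing radical or allylic character at C1. The forecaster reasoned that C1-N6 should then stretch ahead of C5-N8, with C5 an unsubstituted methylene. The forecaster expected the new triple bond to make the reaction strongly exothermic. The forecaster reasoned that this and fairly weak carbon-nitrogen bonds should put the transition state early. The forecaster judged the barrier by what cyclic azo compounds of this kind should need.

Conventions before any energy: barriers are counted from the minimum at the reactant end of the path; unless something else is named they are given in electronic energy, in the gas phase, at B3LYP-D3(BJ)/def2-SVP. For the two breaking bonds, the bond orders are of Wiberg's kind, in the IAO basis and the charges are IAO charges.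

Where do the two carbon-nitrogen bonds stand on the way up? 25% into the stretch of the path in which the bonds change, the electronic energy at B3LYP-D3(BJ)/def2-SVP in the gas phase stands at 6.6 kcal/mol above the minimum at the reactant end of the path; C1-N6 is 1.96 Å long (bond order 0.54), C5-N8 is 1.59 Å long (0.81).

Next question: where is the saddle point itself? The transition state lies at 30% of the stretch of the path in which the bonds change. The step has a 6.9 kcal/mol barrier in electronic energy above the minimum at the reactant end of the path at B3LYP-D3(BJ)/def2-SVP in the gas phase. Beside it stands a 12.0 kcal/mol barrier in electronic energy above the minimum at the reactant end of the path at ωB97M-V/def2-TZVP//B3LYP-D3(BJ)/def2-SVP in the gas phase. The blind forecast of 25.0 kcal/mol for the barrier in electronic energy above the minimum at the reactant end of the path at B3LYP-D3(BJ)/def2-SVP in the gas phase was 18.1 kcal/mol too high. The blind forecast that the transition state would be early holds: judged by how far the bond changes have come, the transition state is early.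

What about the sequence of the two breaking bonds? At the transition state, C5-N8 is less advanced than C1-N6. Along the path, C1-N6 is half changed at 32% of the stretch of the path in which the bonds change, and C5-N8 is half changed at 47% of that stretch. On the sequence, the blind forecast that C1-N6 would change before C5-N8 along the path has the numbers leaning for it: they put C1-N6 ahead, though not by enough on every measure for a firm call.

Past the saddle point, the thing to look at is the same pair of bonds on the product side, with the energy beside them. 77% into the stretch of the path in which the bonds change, the electronic energy at B3LYP-D3(BJ)/def2-SVP in the gas phase stands at 13.5 kcal/mol below the minimum at the reactant end of the path; C1-N6 is 2.42 Å long (bond order 0.09), C5-N8 is 2.21 Å long (0.14).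

Over the whole path, the blind forecast that the path would run in one stage holds: the path runs in one stage.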